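`O=[S@@:3]1[CH2:1][CH:4]=[CH:2][C@@H:5](c2ccoc2)[O:9]1`

Question: which bonds change in this step, how far is its barrier corrected, and what margin does a further step of the class need? On C5 of the reactant in `O=[S@@:3]1[CH2:1][CH:4]=[CH:2][C@@H:5](c2ccoc2)[O:9]1>>O=[S:3]=[O:9].c1cc(/[CH:5]=[CH:2]/[CH:4]=[CH2:1])co1` sits a furan ring, bonded through a ring carbon that has no bond to the furan oxygen, beside one hydrogen and O9. The step drawn here, read from left to right, is a retro-hetero-Diels-Alder loss of sulfur dioxide from a sultine to a diene. The reactant holds a six-membered ring of S3, C1, C4, C2, C5 and O9. C1 is a methylene group between S3 and C4, C4 and C2 share the ring's double bond, and S3 bears a further oxygen as a doubly bonded atom. S3 and C5 are both drawn as stereocentres. C1-S3 breaks and C5-O9 breaks. C4-C2 drops to a single bond. C1-C4 rises to a double bond, C2-C5 rises to a double bond and O9-S3 rises to a double bond. The new open chain is a diene with a methylene end at C1 and the furan ring on C5, drawn trans to C4 across the C2-C5 double bond. S3 now bears two doubly bonded oxygens, O9 among them. One level throughout, B3LYP-D3(BJ)/def2-SVP, gas phase, geometries and harmonic frequencies included; in this class one molecule passes through the saddle point; each barrier is taken from the reactant at its lowest located minimum. Vibrations keep half a quantum each even at absolute zero: the zero-point energy; its change on the way to the saddle point goes into the barrier. For this step the calculation gives 14.4 kcal/mol in electronic energy and 13.0 kcal/mol with zero-point energy: its correction is -1.4 kcal/mol. -1.7 kcal/mol is the median correction over 324 of the class's steps, and -1.9 kcal/mol to -1.5 kcal/mol holds four in five of them; the step told here lies over that range. For a further step of the class: its electronic barrier less 1.7 kcal/mol, margin 0.2 kcal/mol: enough in at least four of five counted steps. Applied here the rule yields 12.7 kcal/mol, the calculation 13.0 kcal/mol; that leaves 0.3 kcal/mol, which is outside the margin.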